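How high is the barrier to turning the amide in each of these two molecules? Here are the drawings: `c1c(c(N2c3nc([c:2]([C:4](=[O:5])[N:3]([CH2:6]CCC)[CH2:1]C)n3CC2)CC)c(cc1C)C)C`, case A, and `n1c(c(C[C:12](=[O:8])[N:11]([CH2:7][c:10]2ccccc2)[CH2:9]C)c2n1c(cc(C)n2)C)-c1ccc(OC)cc1`, case B.

Begin with what they share. In each the step is a turn about the bond from carbon to nitrogen in a tertiary amide. Each nitrogen, N3 in case A and N11 in case B, carries an ethyl group and a second chain, and each carbonyl carbon holds one oxygen, O5 in case A and O8 in case B. Across C4-N3, the carbon end holds O5 and C2, and the nitrogen end holds C1 and C6. Across C12-N11, the carbon end holds O8 and a methylene carbon, and the nitrogen end holds C7 and C9.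

The neighbours are where the two part ways. In case A the second chain is butyl, attached through C6, and C4 is bonded straight to C2, a carbon of a fused aromatic ring system, with an ethyl group on the next ring carbon. In case B the second chain is benzyl, attached through C7, and C12 reaches its fused ring system through the methylene link. The structures and energies stem from OrbMol v2 (a neural network potential).

Start with case A. The side of O5 of case A is held by C1 in the form it leaves and by C6 in the form it reaches. In the form it leaves C4-N3 of case A is 1.38 Å, at the saddle point 1.44 Å, in the form it reaches 1.37 Å. The group joined through N3-C1 of case A turns as well, and a turn about C4-C2 of case A comes with the motion.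

Turn to case B. In the form it leaves C7 of case B stands on the side of O8, and in the form it reaches C9 does. C12-N11 of case B goes from 1.36 Å in the form it leaves to 1.44 Å in the transition structure and to 1.37 Å in the form it reaches. A turn about N11-C7 of case B comes with the motion, and the group joined through C7-C10 of case B turns as well.

Now for the energies. Values are gas-phase electronic energy, counted from the starting form. The calculation finds a 10.8 kcal/mol barrier for case A and a 16.2 kcal/mol barrier for case B. Each barrier comes from one starting conformer only. The end of case A lies 2.3 kcal/mol above the start, and counted from the start, the final form of case B is 1.9 kcal/mol higher. Each molecule has one computed saddle point here, and others may exist. A note on the method behind these figures comes next. OrbMol v2 imitates ωB97M-V/def2-TZVPD. Now put the two cases together. Case B has the higher barrier, 5.4 kcal/mol above that of case A. Look again at the outer parts of the drawings: case A carries a trimethylphenyl group on a ring nitrogen, and case B carries a methoxyphenyl group and two methyl groups on its ring system. These molecules differ in more than the groups beside the axis.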